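Here is a chain of three nitrogen atoms with an isopropenyl group on one end: `[H]/[N:5]=[N:3]/[NH:9][C:8](=C)C>>[H]/[N:5]=[N+:3](\[C:8](=C)C)[NH-:9]`. A class means here the same pattern of bonds that form, break or change their order, between the same elements; its members are steps of two public data sets, computed anew.

What do you find at the reacting atoms? Start with C8. It carries a methyl group and a methylene end, the latter joined to it by a double bond, and together these make up the isopropenyl group. In the reactant that group hangs on N9. N9 carries one hydrogen and links C8 to N3. N3, the middle nitrogen of the chain, carries no hydrogen; it has a single bond to N9 and a double bond to N5. N5, at the far end of the chain, carries one hydrogen. The reactant is a triazene, an open chain with no ring anywhere and no formal charge.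

What enters or leaves in this step? Nothing: the two structures are isomers, so you are looking at a rearrangement of one molecule.

Which bonds change, then? Set the two sides of the arrow against each other. C8-N3 forms. N9-C8 breaks. The isopropenyl group has changed its nitrogen, from N9 to the neighbouring N3, and its own carbon-carbon double bond stands as drawn in the reactant. N3-N5 is drawn as a double bond on both sides of the arrow.

And what is new in the product? N3 now has three neighbours, N5, N9 and C8, and bears a formal positive charge. N9, with its hydrogen and its link to N3 as its only bonds, bears a formal negative charge.

Barriers from the minimum at the reactant end of the path, in electronic energy, in the gas phase, on geometries optimised at B3LYP-D3(BJ)/def2-SVP. This step's barrier reads 72.7 kcal/mol at M06-2X/def2-TZVP and 72.6 kcal/mol at ωB97M-V/def2-TZVP, a move by -0.1 kcal/mol. Over 59 steps of the class, computed alike, that change has a median of -0.1 kcal/mol; its middle eight tenths run from -1.8 kcal/mol to +0.6 kcal/mol: this step lies inside that span. The class's median move, -0.1 kcal/mol, is small: what counts on a next step of this class computed alike is the allowance: the barrier at M06-2X/def2-TZVP with the median added came within 1.7 kcal/mol of the barrier at ωB97M-V/def2-TZVP in eight of ten or more of these steps. For this step the sum is 72.6 kcal/mol and the barrier at ωB97M-V/def2-TZVP 72.6 kcal/mol: 0.0 kcal/mol apart, within the allowance; with nothing added the two barriers lie 0.1 kcal/mol apart; this step is one of the 59 steps counted.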